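`C[C:5](/[CH:9]=[C:8](/c1c(F)c(F)c(F)c(F)c1F)[CH:7]=[CH2:3])=[C:1]=O`

One bond has to be made, C1-C3, in `C[C:5](/[CH:9]=[C:8](/c1c(F)c(F)c(F)c(F)c1F)[CH:7]=[CH2:3])=[C:1]=O>>C[C:5]1=[CH:9][C:8](c2c(F)c(F)c(F)c(F)c2F)=[CH:7][CH2:3][C:1]1=O`. Nothing has to be broken outright. The rest is a shift of double bonds: C1-C5 drops to a single bond, C9-C8 drops to a single bond and C7-C3 drops to a single bond, while C5-C9 rises to a double bond and C8-C7 rises to a double bond.

Reading the left side as a bench chemist reads it, C1 is the ketene carbon: it carries the oxygen and is doubly bonded to C5, which also bears a methyl group. From C5 a chain runs through C9, C8 and C7 to C3, a methylene end. C9 and C7 each carry one hydrogen, and C8 carries the pentafluorophenyl group. The right side is a six-membered ring ketone. In it C1 holds the oxygen, C3 is its neighbour in the ring, C5 keeps the methyl group and C8 keeps the pentafluorophenyl group.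

As drawn, from left to right, this step is a six-electron ring closure of a dienylketene to a cyclohexa-2,4-dienone.

The drawing tells me what has to happen. It leaves open how high the step climbs and where on the path the new bond takes shape.

Two notes for reading the numbers. What follows is electronic energy at B3LYP-D3(BJ)/def2-SVP in the gas phase wherever nothing else is named, with each barrier counted from the minimum at the reactant end of the path. Also, by bond order is meant the Wiberg bond order in the IAO basis, by charge the IAO charge.

The atoms to watch are C1 and C3, the two ends of the new bond. 3% into the stretch of the path in which the bonds change, the electronic energy at B3LYP-D3(BJ)/def2-SVP in the gas phase stands at 2.6 kcal/mol above the minimum at the reactant end of the path; C1-C3 is 2.57 Å long (bond order 0.08).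

Where does the transition state lie? The transition state comes at 37% of the stretch of the path in which the bonds change. Judged by how far the bond changes have come, the transition state is early.

How high does the step climb to reach it? The calculation puts the step at a barrier in electronic energy above the minimum at the reactant end of the path at B3LYP-D3(BJ)/def2-SVP in the gas phase that comes to 5.4 kcal/mol. Beside that number stands a barrier in electronic energy above the minimum at the reactant end of the path at ωB97M-V/def2-TZVP//B3LYP-D3(BJ)/def2-SVP in the gas phase that comes to 9.0 kcal/mol.

Now the new bond itself. At what point of the stretch does C1-C3 pass the middle of its change? C1-C3 reaches half of its change at 55% of the stretch of the path in which the bonds change.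

Then look once more at the distance between C1 and C3. 98% into the stretch of the path in which the bonds change, the electronic energy at B3LYP-D3(BJ)/def2-SVP in the gas phase stands at 24.3 kcal/mol below the minimum at the reactant end of the path; C1-C3 is 1.62 Å long (bond order 0.92). The point at 98% of that stretch is not the path's end: its energy stands 9.5 kcal/mol above the minimum at the product end of the path. The whole step carries a -33.8 kcal/mol reaction energy in electronic energy between the minima at the two ends of the path at B3LYP-D3(BJ)/def2-SVP in the gas phase.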